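`c1c([C@H]2n3c(n[c:4]([NH:2][C:1]([CH:6](C)C)=[O:5])n3)NC(=C2)c2ccccc2)c(Cl)ccc1`

C1-N2 is the moving part of case A, `c1c([C@H]2n3c(n[c:4]([NH:2][C:1]([CH:6](C)C)=[O:5])n3)NC(=C2)c2ccccc2)c(Cl)ccc1`. We see C1 carrying O5 and an isopropyl group through C6, while N2 carries H2 and C4, a ring carbon of a five-membered ring with three nitrogens. That ring is fused to a six-membered ring bearing a chlorophenyl group and a phenyl group. Coordinates and energies were taken from OrbMol v2, which is a neural network potential. In case B, `C1OCc2c1cc(-c1cnc(OC)c(NS(=O)(=O)C)c1)c[c:10]2[NH:12][C:9]([CH2:8]C1CCOCC1)=[O:11]`, we watch C9-N12. Here C9 carries O11 and C8, a methylene linked to a six-membered ring with one oxygen, and N12 carries H12 and C10. C10 belongs to a benzene ring fused to a five-membered ring with one oxygen, and that benzene ring also holds a pyridine with methoxy and methanesulfonamide groups. Case C, `C(c1[o:17]c([C:18]([NH:14][c:16]2cn(CC)nc2C(N)=O)=[O:13])cc1)n1c(cc(n1)C)C`, moves about C18-N14. We find C18 carrying O13 and a furan ring whose oxygen is O17, and that furan also bears a dimethylpyrazole through a methylene. N14 carries H14 and C16, a carbon of a pyrazole ring with an ethyl group on nitrogen and a primary carboxamide beside C16. Each shows a turn about the carbon-nitrogen bond in an N-aryl amide. How do the barriers rank? The molecules differ in more than the groups beside the axis. We take the drawings in order, and at each nitrogen we track which neighbour faces the carbonyl oxygen. In the first minimum C4 of case A stands on the side of O5, and in the second minimum H2 does. C1-N2 of case A reads 1.46 Å at the transition state, against 1.38 Å in the first minimum and 1.39 Å in the second minimum. C6-C1 of case A turns as well on the way, and N2-C4 of case A turns as well on the way. Now we move to the second drawing on the board. In the first minimum C10 of case B stands on the side of O11, and in the second minimum H12 does. C9-N12 of case B moves from 1.37 Å through 1.45 Å in the transition structure to 1.38 Å. A turn about C10-N12 of case B comes with the motion, and the group joined through C9-C8 of case B turns as well. OrbMol v2 was trained to match ωB97M-V in def2-TZVPD. We finish the geometries with the furan amide, where the ring oxygen gives us an extra distance to follow. C16 and H14 of case C trade places: C16 is on the side of O13 in the first minimum, H14 in the second minimum. At the transition state C18-N14 of case C comes to 1.44 Å; it is 1.36 Å in the first minimum and 1.37 Å in the second minimum. H14···O17 of case C moves from 2.3 Å through 3.4 Å at the saddle to 3.8 Å. C16-N14 of case C turns as well on the way. A single saddle point was found in each molecule, and others may exist. We now write the energies beside the drawings. Barriers count from the starting form, as gas-phase electronic energy. We read a climb of 9.7 kcal/mol to the saddle point for case A and a climb of 16.0 kcal/mol to the saddle point for case B, and we then read a climb of 21.8 kcal/mol to the saddle point for case C. Each barrier comes from one starting conformer only. Counted from the start, the final form of case A is 1.2 kcal/mol higher, and counted from the start, the final form of case B is 3.5 kcal/mol higher. The end of case C lies 10.1 kcal/mol above the start. Ranked by rising barrier: case A, case B, case C.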